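Which bonds have to be made and broken in `C/[CH:1]=[N+:6](/C)[O-:8].C/[N:4]=[CH:5]/CC(F)F>>C[C@H:1]1[N:6](C)[O:8][C@H:5](CC(F)F)[N:4]1C`, and how high is the barrier?

Two bonds have to be made: C1-N4 and O8-C5. The step drawn here, read from left to right, is a 1,3-dipolar cycloaddition of a nitrone to an imine. In the nitrone, C1 carries a methyl group and a hydrogen and is double-bonded to N6. N6 carries a methyl group and the formal positive charge, and it is bonded to O8, which holds the formal negative charge. In the imine, N4 carries a methyl group and is double-bonded to C5, and C5 carries a hydrogen and a methylene group joined to a carbon with two fluorines and one hydrogen. C1-N6 drops to a single bond, N4-C5 drops to a single bond, and no bond breaks outright. The new bonds close a neutral ring of five atoms, with both formal charges gone. C1 now bears N4 beside N6, its methyl group and its hydrogen, and C5 bears O8 beside N4, its hydrogen and its fluorinated side chain; both are stereocentres as drawn.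

One level throughout, B3LYP-D3(BJ)/def2-SVP, gas phase, geometries and harmonic frequencies included; in this class two molecules meet at the saddle point; each barrier is taken from the separated molecules. The energy that vibrations keep at absolute zero, the zero-point energy, differs between starting point and saddle point: that difference is added to the electronic barrier. This step's barrier: 14.0 kcal/mol in electronic energy, 16.2 kcal/mol with zero-point energy; the correction is +2.2 kcal/mol. The class is counted over 64 steps: their median correction is +2.0 kcal/mol, and four in five of them fall between +1.6 kcal/mol and +2.2 kcal/mol; the step told here lies at the upper end of that range. To estimate a further step of this class, add 2.0 kcal/mol to its electronic barrier and expect to be within 0.4 kcal/mol, as for at least four in five counted steps. 14.0 kcal/mol plus 2.0 kcal/mol makes 16.0 kcal/mol; computed: 16.2 kcal/mol; the gap, 0.2 kcal/mol, lies inside the margin.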